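Bonds to make and break in `[CH:3]#[N+:8][CH2-:2].C1CC[C:4](=[O:5])C1>>C1CC[C:4]2(C1)[CH:3]=[N:8][CH2:2][O:5]2`: C3-C4 and C2-O5 form, and no pair of atoms comes apart entirely. As drawn, from left to right, this step is a 1,3-dipolar cycloaddition of a nitrile ylide to a carbonyl group. On the left stands `[CH:3]#[N+:8][CH2-:2]`, a chain of three heavy atoms with N8 in the middle, carrying the formal plus charge. Its two ends are the reacting atoms: C3 with one hydrogen, and C2 with two hydrogens and the formal minus charge. The partner, `[O:5]=[C:4]1CCCC1`, is cyclopentanone, a ketone in a five-membered ring of carbons. Its carbonyl carbon is C4 and its oxygen is O5, and C4-O5 drops to a single bond. The right side is one molecule, `[CH:3]1=[N:8][CH2:2][O:5][C:4]12CCCC2`, a spiro compound: two five-membered rings sharing one carbon, one ring all carbon, the other holding one nitrogen and one oxygen. C4 is that shared carbon, with four single bonds on the product side. The triple bond of the ylide is drawn as a carbon-nitrogen double bond there, and both formal charges are gone. Each reaction energy is the difference between the separate, relaxed molecules of the two sides: what the product side has, less what the reactant side has; throughout this class two molecules become one; geometries, harmonic frequencies and energies are all computed at B3LYP-D3(BJ)/def2-SVP in the gas phase; 298.15 K, every species an ideal gas at 1 atm. This step has an electronic reaction energy of -50.4 kcal/mol; in free energy it stands at -32.6 kcal/mol: a correction of +17.8 kcal/mol. Two molecules end as one, so free motion has turned into vibration: the entropy term alone comes to +13.1 kcal/mol; zero-point energy and thermal enthalpy make up the other +4.7 kcal/mol of the correction. Over all 22,021 computed steps in which two molecules become one, whatever their class, none larger than 28 non-hydrogen atoms, the median correction is +18.1 kcal/mol, four in five from +16.1 kcal/mol to +19.7 kcal/mol; a step of an unknown class can go by this: add 18.1 kcal/mol to its electronic reaction energy, give or take 2.0 kcal/mol. The margin is too narrow for some kinds of joining, though, whose correction is only about 15 kcal/mol. Narrowed to this class (51 counted steps) the median correction is +19.9 kcal/mol and four in five fall between +18.4 kcal/mol and +20.6 kcal/mol; this step lies under that range. To estimate the reaction energy in free energy of a further step of this class, add 19.9 kcal/mol to its electronic reaction energy and allow 1.5 kcal/mol, that range's farthest reach from its median; the two margins come from how far the corrections scatter; the error of the level itself is in neither. Worked on this step, the rule by the count of molecules gives -32.3 kcal/mol; computed: -32.6 kcal/mol; 0.3 kcal/mol apart, inside the count's margin of 2.0 kcal/mol. By the class's rule the estimate is -50.4 kcal/mol plus 19.9 kcal/mol, or -30.5 kcal/mol: a gap of 2.1 kcal/mol to the computed -32.6 kcal/mol, outside that rule's margin of 1.5 kcal/mol; the nearer estimate is the coarser one.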